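`[Pd+:1](<-[OH:4][B-:3]1([c:5]2ccc(F)cc2)OCCO1)(<-[P:6](C)(C)C)[c:2]1c(nccc1)Oc1cc(c(-c2n3ccnc3cnc2C)cc1)C`

Two aryl groups are in play: the pyridine ring sits on palladium through C2, and the fluorophenyl ring sits on boron through C5. Here is the step: `[Pd+:1](<-[OH:4][B-:3]1([c:5]2ccc(F)cc2)OCCO1)(<-[P:6](C)(C)C)[c:2]1c(nccc1)Oc1cc(c(-c2n3ccnc3cnc2C)cc1)C>>[Pd:1](<-[P:6](C)(C)C)(<-[OH:4][B:3]1OCCO1)([c:2]1c(nccc1)Oc1cc(C)c(-c2n3c(ncc3)cnc2C)cc1)[c:5]1ccc(F)cc1`

In kind, the step is a transmetalation from a bound boronate. Pd1 has C2, O4 and P6 drawn on it, and P6 belongs to trimethylphosphine. B3 carries C5, O4 and the two oxygens of its ring, and O4 links it to the metal. The pyridine ring also holds an ether oxygen on the carbon beside C2, and the long tail behind that oxygen appears untouched at both ends of the step. C5 leaves B3 for Pd1. The drawing leaves it out, but C5 bridges B3 and Pd1 from the start. The neural network potential OrbMol v2 gave both geometries and energies.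

Working from the drawing alone, the forecaster saw a cationic square-planar metal tethered to an anionic boronate through O4, with C5 already held near the metal at the site opposite P6. The step looked like a slide of C5 from B3 onto Pd1 through a compact ring of Pd1, O4, B3 and C5, needing little reorganization. Four-coordinate boron seemed electron-rich, its bond to C5 already long and polarized, and the cationic metal seemed a good electrophile, while the para fluorine took only a little from the nucleophilicity of C5. Ring strain and the lost boron-carbon bond still had to be paid for, which pointed the forecaster to a modest barrier. The saddle point was placed early to central, with the forming bond still longer than a finished one and boron only partly flattened. The product offered a strong metal-aryl bond, neutral three-coordinate boron stabilized by its ring oxygens, and no gas-phase charge separation. Against that stood C5 opposite the phosphine, O4 as a weak dative ligand opposite the strongly donating C2, and two aryl groups side by side on the metal, and the balance came out as a moderately exothermic step.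

Now the calculation, geometry first. At the saddle point C5 stands opposite P6, and O4 opposite C2. At the transition state Pd1-C5 comes to 2.14 Å; it is 2.31 Å in the first minimum and 2.03 Å in the second minimum. On the forming bond at the saddle point the forecaster gave 2.27 Å, which is 0.13 Å too long. C5-B3 is 1.64 Å in the first minimum and 2.00 Å at the saddle point. The guess for the breaking bond at the transition state, 1.90 Å, proved 0.10 Å too short. At the saddle point the total of the angles between the oxygens at B3 comes to 342°; it is 325° in the first minimum and 360° in the second minimum. The angle C2-Pd1-C5 reads 92° at the saddle, against 106° in the first minimum and 87° in the second minimum. Next come the bonds that stay in place. In the first minimum Pd1-O4 is 2.12 Å, at the saddle point 2.15 Å, and Pd1-C2 is 1.98 Å at all three points. In the first minimum Pd1-P6 is 2.23 Å, at the saddle point 2.29 Å, in the second minimum 2.36 Å. The potential mimics ωB97M-V/def2-TZVPD.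

On to the energy profile of these three points. Gas-phase electronic energy is meant, measured from the starting form, if nothing else is said. The calculation finds a barrier of 10.5 kcal/mol in electronic energy. One initial conformer stands behind the barrier. The guess for the barrier in electronic energy, 11.0 kcal/mol, was 0.5 kcal/mol too high. The step also carries a barrier of 10.2 kcal/mol in free energy at 298 K, low modes treated after Grimme. The end lies 2.4 kcal/mol below the start in electronic energy, and the free energy of the step at 298 K comes to -2.6 kcal/mol. The guess of -12.0 kcal/mol for end minus start in electronic energy proved 9.6 kcal/mol too low. That leaves 12.9 kcal/mol in electronic energy for the reverse step. Only this step of the cycle was computed.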